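`O=c1o[cH:6][c:3](C(F)(F)F)[cH:9][cH:8]1.[CH:5]#[CH:1]>>O=C1O[C@@H:6]2[C:3](C(F)(F)F)=[CH:9][C@H:8]1[CH:5]=[CH:1]2`

`O=c1o[cH:6][c:3](C(F)(F)F)[cH:9][cH:8]1.CO[C:1]#[CH:5]>>CO[C:1]1=[CH:5][C@H:8]2C(=O)O[C@@H:6]1[C:3](C(F)(F)F)=[CH:9]2`

As drawn, from left to right, either reaction is a Diels-Alder reaction of a 2-pyrone with an alkyne.

The single change lies on C1 of the alkyne: the hydrogen member bears a hydrogen atom there, and the methoxy member bears a methoxy group, joined through its oxygen. C5 carries a hydrogen atom in each member. The alkyne of the hydrogen member is ethyne, and that of the methoxy member is methoxyethyne. The other partner is the same molecule in both reactions: a pyrone, a six-membered ring of five carbons and one oxygen, with a carbonyl group on a ring carbon next to that oxygen. From the ring oxygen, the ring runs through C6, C3, C9 and C8 to the carbonyl carbon, and a trifluoromethyl group sits on C3. Two bonds form, C8-C5 and C6-C1, and none breaks. C9-C3 rises to a double bond, C8-C9 drops to a single bond, C3-C6 drops to a single bond, and the triple bond C5-C1 becomes a double bond. The varied group stands directly on C1, an atom that gains a bond. Each product is a bicyclic lactone with C6 and C8 as bridgeheads, linked by three two-atom bridges: the ring oxygen with the carbonyl carbon, C3 with C9, and C1 with C5. In the product of the methoxy member, the methoxy group remains on C1, a doubly bonded carbon joined to C6.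

All barriers here are electronic energies from one level, B3LYP-D3(BJ)/def2-SVP; which barrier is the lower is said only for gaps over 1.0 kcal/mol; one set of geometries, from the gas phase, serves both media; for either member a barrier is the height above the separated molecules.

In the gas phase, the hydrogen member has a barrier of 18.4 kcal/mol and the methoxy member one of 17.2 kcal/mol: the two lie 1.2 kcal/mol apart, and the methoxy member has the lower barrier.

The barriers in a conductor-like polarizable continuum model of acetonitrile are 19.1 kcal/mol for the hydrogen member and 18.8 kcal/mol for the methoxy member: the two lie 0.3 kcal/mol apart, too close to call.

Between the gas phase and the conductor-like model of acetonitrile the two barriers move by +0.7 kcal/mol (the hydrogen member) and +1.6 kcal/mol (the methoxy member): the gap (the methoxy member's barrier less the hydrogen member's) goes from -1.2 kcal/mol to -0.3 kcal/mol and so moves by 0.9 kcal/mol.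

Across 533 counted pairs of 315 reactions in this class, a single barrier moves by a median of 1.2 kcal/mol, the gap of a pair by a median of 0.5 kcal/mol, signs left aside; eight of ten gaps keep within 0.9 kcal/mol; of the 344 pairs whose gap is called in the gas phase, the order is kept in the conductor-like model of acetonitrile by 308, turned round by none and too close to call for 36; the count holds this pair too.

If a further pair of this class is in question, the gap in the conductor-like model of acetonitrile is usually found within 0.9 kcal/mol of the gap in the gas phase; a single barrier is another matter: its median move, 1.2 kcal/mol, is at least twice the gap's, 0.5 kcal/mol; these numbers are on the change of medium alone, not on how true the continuum model is.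

Worked on this pair: a move of 0.9 kcal/mol, within the 0.9 kcal/mol that eight of ten keep; the methoxy member has the lower barrier in the gas phase; in the conductor-like model of acetonitrile the two are too close to call.

How often such an estimate holds was counted on some computed cases of the class; for further cases it may hold less often.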